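What exactly changes in this ring, atom by atom, when it gives off carbon dioxide, and what margin should I keep on a further step of the same class?

Take the step as drawn, `C[c:1]1[n:7][n:4](-c2ccc([N+](=O)[O-])cc2)[c:5](=O)[o:2]1>>C[C:1]#[N+:7][N-:4]c1ccc([N+](=O)[O-])cc1.O=[C:5]=[O:2]`, and read the groups at its reacting atoms. A methyl group sits on C1, a para-nitrophenyl group sits on N4, and C5 carries a doubly bonded oxygen outside the ring. The step drawn here, read from left to right, is a loss of carbon dioxide from a 1,3,4-oxadiazol-2(3H)-one to a nitrile imine.

The left side holds one molecule, `C[c:1]1[n:7][n:4](-c2ccc([N+](=O)[O-])cc2)[c:5](=O)[o:2]1`, and its core is a five-membered ring. Going round it, C1 is bonded to N7, N7 to N4, N4 to C5, C5 to O2, and O2 back to C1.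

The right side holds two molecules. One is the nitrile imine `C[C:1]#[N+:7][N-:4]c1ccc([N+](=O)[O-])cc1`, an open chain that runs from the methyl group through C1 and N7 to N4, with a positive formal charge on N7 and a negative formal charge on N4. The other is carbon dioxide, `O=[C:5]=[O:2]`, with C5 at its centre, O2 on one side and the doubly bonded oxygen of the ring's C5 on the other.

Two bonds break: C1-O2 and N4-C5. No pair of atoms that stood apart in the ring is bonded on the product side. On that side, C1 has two neighbours, the methyl carbon and N7, and N4 has two, N7 and a ring carbon of the nitrophenyl group. C5-O2 rises to a double bond, and C1-N7 is drawn as a triple bond in the nitrile imine.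

The comparison is of electronic energies in the gas phase; a reaction energy is the difference between the separate, relaxed molecules of the two sides; both levels are run on one set of geometries, from B3LYP-D3(BJ)/def2-SVP. This step's reaction energy is 37.4 kcal/mol at B3LYP/def2-SVP and 42.2 kcal/mol at B3LYP-D3(BJ)/def2-SVP: the reaction energy shifts by +4.8 kcal/mol. For this class (111 counted steps), the same change of level shifts the reaction energy by +4.6 kcal/mol in the median, by +3.9 kcal/mol to +5.1 kcal/mol in eight of ten; this step is among those counted and lies inside that span. Given a further step of the class, the reaction energy at B3LYP-D3(BJ)/def2-SVP is estimated as the one at B3LYP/def2-SVP plus 4.6 kcal/mol; the margin is 0.7 kcal/mol, that span's farthest reach from its median; that margin is on the change of level alone. On this step: 37.4 kcal/mol plus 4.6 kcal/mol gives 42.0 kcal/mol; the calculation at B3LYP-D3(BJ)/def2-SVP has 42.2 kcal/mol; 0.2 kcal/mol apart, inside the margin.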